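`COC(=O)[CH:4]=[N+:9]=[N-:8].c1coc([C:1]#[CH:2])n1>>COC(=O)[C@H:4]1[N:9]=[N:8][C:1](c2ncco2)=[CH:2]1`

`COC(=O)[CH:4]=[N+:9]=[N-:8].FC(F)[C:1]#[CH:2]>>COC(=O)[C@@H:4]1[N:9]=[N:8][C:1](C(F)F)=[CH:2]1`

The two reactions shown share their class: either one, taken from left to right as drawn, is a 1,3-dipolar cycloaddition of a diazo compound to an alkyne.

The one change between the two reactions is the group on C1: an oxazol-2-yl ring in the oxazol-2-yl member, a difluoromethyl group in the difluoromethyl member. The left-hand side of each reaction holds two separate molecules. One is a diazo compound, whose C4 bears a hydrogen and the methyl ester group and is doubly bonded to N9, with N9 positively charged and the end atom N8 negatively charged. The other is a terminal alkyne, with C1 triply bonded to C2. The right-hand side of each reaction holds one neutral molecule with a ring of five atoms: C4, N9, N8, C1 and C2. Two bonds form, C4-C2 and N8-C1, in both reactions alike. C4-N9 drops to a single bond and C2-C1 drops to a double bond; the two formal charges are gone. The changed group sits directly on C1, an atom whose bonds change, on both sides: on the left-hand side on an alkyne carbon, on the right-hand side on a ring carbon joined to N8 and C2.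

The same structures, those optimised at B3LYP-D3(BJ)/def2-SVP, are used at both levels; the reaction energies compared are electronic ones, for the gas phase; lower means further towards the negative; at 1.0 kcal/mol or less apart, two reaction energies are too close to call; right-hand side less left-hand side, taken between the separate, relaxed molecules of the two sides: that is either member's reaction energy. At B3LYP-D3(BJ)/def2-SVP the oxazol-2-yl member shows a reaction energy of -47.4 kcal/mol, the difluoromethyl member one of -48.5 kcal/mol: a difference of 1.1 kcal/mol, and the difluoromethyl member lies lower. The reaction energies at ωB97M-V/def2-TZVP are -50.2 kcal/mol (the oxazol-2-yl member) and -50.8 kcal/mol (the difluoromethyl member): a difference of 0.6 kcal/mol, too close to call. Subtracting the oxazol-2-yl member's reaction energy from the difluoromethyl member's gives the energy of a formal exchange: the difluoromethyl member's reaction forwards, the oxazol-2-yl member's backwards. Between B3LYP-D3(BJ)/def2-SVP and ωB97M-V/def2-TZVP the shifts in reaction energy are -2.8 kcal/mol for the oxazol-2-yl member, -2.3 kcal/mol for the difluoromethyl member; the difference reads -1.1 kcal/mol at B3LYP-D3(BJ)/def2-SVP and -0.6 kcal/mol at ωB97M-V/def2-TZVP and so changes by 0.5 kcal/mol. The count for this class covers 329 pairs built from 315 reactions: the median shift of a reaction energy is 2.5 kcal/mol in size, the median change of a difference 0.5 kcal/mol; eight in ten differences change by 1.6 kcal/mol or less; a lower member is named at B3LYP-D3(BJ)/def2-SVP in 261 pairs; at ωB97M-V/def2-TZVP that member stays lower in 236, gives way in 6, and the call is too close in 19; this pair is part of that count. Given a further pair from this class, the difference at B3LYP-D3(BJ)/def2-SVP is kept as the estimate at ωB97M-V/def2-TZVP, with 1.6 kcal/mol either way covering eight cases out of ten; of the 261 ranked pairs the ranking survives in 236; for a single reaction energy the median shift is 2.5 kcal/mol, two times the difference's 0.5 kcal/mol or more; the accuracy of either level is not what these counts test. In this pair the difference changes by 0.5 kcal/mol, within the rule's 1.6 kcal/mol; the difluoromethyl member lies lower at B3LYP-D3(BJ)/def2-SVP, while at ωB97M-V/def2-TZVP no lower member can be named.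

How often such an estimate holds was counted on some computed cases of the class; for further cases it may hold less often.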